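`c1ccc([N-:6][N+:4]#[CH:1])cc1.COC(=O)OC[C:5]#[CH:3]`

On the left sits a phenyl ring on N6, and N6 is drawn with a minus sign, right next to N4 with its plus sign; N4 is triple-bonded to C1, which bears one hydrogen: `c1ccc([N-:6][N+:4]#[CH:1])cc1`. The partner is a terminal alkyne, `COC(=O)OC[C:5]#[CH:3]`: C3 carries a hydrogen, while C5 carries a methylene group, and that methylene leads through oxygen to a methyl carbonate. The whole step as drawn is `c1ccc([N-:6][N+:4]#[CH:1])cc1.COC(=O)OC[C:5]#[CH:3]>>COC(=O)OC[c:5]1[n:6](-c2ccccc2)[n:4][cH:1][cH:3]1`. As drawn, from left to right, this step is a 1,3-dipolar cycloaddition of a nitrile imine to an alkyne.

Two bonds form, C1-C3 and N6-C5. The alkyne carbon with the hydrogen thus meets the carbon with the hydrogen on the other partner, and the nitrogen with the phenyl ring meets the alkyne carbon with the carbonate chain. C1-N4 and C3-C5, drawn triple on the left, stand inside the new ring on the right. That ring holds five atoms, two of them nitrogen. Neither the phenyl ring nor the carbonate chain is part of it; each hangs on it as a substituent. What the drawing leaves open is how high the climb is and how the two new bonds share out their change along the path.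

For the energies, unless something else is named, barriers are counted from the complex of the two partners and given in electronic energy, in the gas phase, at B3LYP-D3(BJ)/def2-SVP. For the bonds, by bond order is meant the Wiberg bond order in the IAO basis, by charge the IAO charge.

The atoms to watch are C1 and C3 on one side, N6 and C5 on the other. 2% into the stretch of the path in which the bonds change, the electronic energy at B3LYP-D3(BJ)/def2-SVP in the gas phase stands at 7.2 kcal/mol above the complex of the two partners; C1-C3 is 2.56 Å long (bond order 0.09), N6-C5 is 2.69 Å long (0.06).

How high is the climb to the transition state? It comes out as a 9.5 kcal/mol barrier at B3LYP-D3(BJ)/def2-SVP in the gas phase, in electronic energy, above the complex of the two partners. Beside it stands an 11.7 kcal/mol barrier at ωB97M-V/def2-TZVP//B3LYP-D3(BJ)/def2-SVP in the gas phase, in electronic energy, above the complex of the two partners.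

And where on the path does the transition state lie? The transition state comes at 17% of the stretch of the path in which the bonds change.

How far have the two forming bonds come at that spot? At the transition state the two forming bonds stand, on average, at 15% of their change in bond order; under 40% counts as early and over 60% as late, so it is early; the per cent of the stretch measures something else, the place on the way.

Do C1-C3 and N6-C5 change together, or one after the other? Along the path C1-C3 changes before N6-C5. C1-C3 reaches half of its change at 36% of the stretch of the path in which the bonds change, and N6-C5 reaches half of its change at 58% of that stretch. Along the path the bonds change in one stage.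

Now return to C1 and C3, and to N6 and C5, on the other side of the transition state. 76% into the stretch of the path in which the bonds change, the electronic energy at B3LYP-D3(BJ)/def2-SVP in the gas phase stands at 52.6 kcal/mol below the complex of the two partners; C1-C3 is 1.46 Å long (bond order 1.14), N6-C5 is 1.80 Å long (0.88). From the point at 76% of that stretch the energy has 48.9 kcal/mol yet to fall to the minimum at the product end of the path. The calculation gives a -101.5 kcal/mol reaction energy at B3LYP-D3(BJ)/def2-SVP in the gas phase, in electronic energy, between the minima at the two ends of the path.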